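`Br[c:2]1[cH:8][cH:3]o[cH:1]1.O=C1C=CC(=O)[CH:4]=[C:6]1F`

Six atoms carry the whole change, and at the saddle point they close into a ring of six atoms: C1, C2, C8 and C3 of the furan `Brc1ccoc1`, and C4 and C6 of the quinone `O=C1C=CC(=O)C(F)=C1`. The labelled equation is `Br[c:2]1[cH:8][cH:3]o[cH:1]1.O=C1C=CC(=O)[CH:4]=[C:6]1F>>O=C1C=CC(=O)[C@H:4]2[C@@H:3]3O[C@@H:1]([C:2](Br)=[CH:8]3)[C@@:6]12F`. Two bonds form: C3-C4 is a new bond, and C1-C6 is a new bond. Within the furan, C3-C8 drops to a single bond and C2-C1 drops to a single bond, while C8-C2 rises to a double bond. In the quinone, C4-C6 drops to a single bond. Bromine stands on C2 and fluorine on C6, so the new bond C1-C6 joins the carbon next to the brominated one with the fluorinated carbon. The approach is endo, and the product is `O=C1C=CC(=O)[C@]2(F)[C@H]3O[C@H](C=C3Br)[C@H]12`.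

The saddle point and the minima on both sides were optimised once, and every other level was applied to those structures as a single point. How high is the barrier of this step, and how does the number depend on the level that is named with it? What do the reaction energies come to? For the convention, the level is B3LYP-D3(BJ)/def2-SVP in the gas phase and the energies are given in electronic energy, unless something else is named; a barrier is counted from the separated molecules.

The optimisation itself yields a barrier of 14.5 kcal/mol in electronic energy above the separated molecules at B3LYP-D3(BJ)/def2-SVP in the gas phase. With the same basis set, the calculation finds a barrier of 26.5 kcal/mol in electronic energy above the separated molecules at B3LYP/def2-SVP//B3LYP-D3(BJ)/def2-SVP in the gas phase. The two other basis sets come next: one computed value is a barrier of 13.9 kcal/mol in electronic energy above the separated molecules at B3LYP-D3(BJ)/6-31G(d)//B3LYP-D3(BJ)/def2-SVP in the gas phase. The other is a barrier of 18.3 kcal/mol in electronic energy above the separated molecules at B3LYP-D3(BJ)/def2-TZVP//B3LYP-D3(BJ)/def2-SVP in the gas phase. Then come the two remaining levels, with a barrier of 10.3 kcal/mol in electronic energy above the separated molecules at PBE0-D3(BJ)/def2-SVP//B3LYP-D3(BJ)/def2-SVP in the gas phase. The sixth entry is a barrier of 15.7 kcal/mol in electronic energy above the separated molecules at ωB97X-D/def2-SVP//B3LYP-D3(BJ)/def2-SVP in the gas phase.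

The reaction energies are taken in the same order. The geometry's own level has a reaction energy of -6.8 kcal/mol in electronic energy between the separate, relaxed molecules of the two sides at B3LYP-D3(BJ)/def2-SVP in the gas phase. Next stands a reaction energy of 4.5 kcal/mol in electronic energy between the separate, relaxed molecules of the two sides at B3LYP/def2-SVP//B3LYP-D3(BJ)/def2-SVP in the gas phase. The two other basis sets bring a reaction energy of -8.6 kcal/mol in electronic energy between the separate, relaxed molecules of the two sides at B3LYP-D3(BJ)/6-31G(d)//B3LYP-D3(BJ)/def2-SVP in the gas phase and a reaction energy of -2.3 kcal/mol in electronic energy between the separate, relaxed molecules of the two sides at B3LYP-D3(BJ)/def2-TZVP//B3LYP-D3(BJ)/def2-SVP in the gas phase. The remaining two levels bring a reaction energy of -15.2 kcal/mol in electronic energy between the separate, relaxed molecules of the two sides at PBE0-D3(BJ)/def2-SVP//B3LYP-D3(BJ)/def2-SVP in the gas phase and a reaction energy of -12.7 kcal/mol in electronic energy between the separate, relaxed molecules of the two sides at ωB97X-D/def2-SVP//B3LYP-D3(BJ)/def2-SVP in the gas phase.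

Now the shifts of the barrier. Set against B3LYP-D3(BJ)/def2-SVP, B3LYP/def2-SVP//B3LYP-D3(BJ)/def2-SVP raises the barrier, counted from the separated molecules, by 12.0 kcal/mol, both in electronic energy in the gas phase. Set against B3LYP-D3(BJ)/def2-SVP, B3LYP-D3(BJ)/6-31G(d)//B3LYP-D3(BJ)/def2-SVP moves the barrier, counted from the separated molecules, by 0.6 kcal/mol, which counts as about the same, both in electronic energy in the gas phase. Set against B3LYP-D3(BJ)/def2-SVP, B3LYP-D3(BJ)/def2-TZVP//B3LYP-D3(BJ)/def2-SVP raises the barrier, counted from the separated molecules, by 3.8 kcal/mol, both in electronic energy in the gas phase. Set against B3LYP-D3(BJ)/def2-SVP, PBE0-D3(BJ)/def2-SVP//B3LYP-D3(BJ)/def2-SVP lowers the barrier, counted from the separated molecules, by 4.2 kcal/mol, both in electronic energy in the gas phase. Set against B3LYP-D3(BJ)/def2-SVP, ωB97X-D/def2-SVP//B3LYP-D3(BJ)/def2-SVP raises the barrier, counted from the separated molecules, by 1.3 kcal/mol, both in electronic energy in the gas phase. Outside that comparison, ωB97M-V/def2-TZVP, which benchmarks usually find more accurate, gives this step a barrier of 16.5 kcal/mol and a reaction energy of -12.4 kcal/mol on the same geometries.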